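What happens when the two ketenes in `O=[C:5]=[CH2:4].CC(F)=[C:2]=[O:7]>>C/C(F)=[C:2]1/[CH2:4][C:5](=O)[O:7]1` meet, how high is the climb, and what does the structure at the top look like?

The forecaster thought of the terminal methylene carbon of one ketene as the nucleophilic end, and it reasoned that this end should attack the central carbon of the other ketene, its electrophilic site. The step drawn here, read from left to right, is a [2+2] cycloaddition of two ketenes to a 4-alkylidene beta-lactone (the diketene type). Partner A is `[CH2:4]=[C:5]=O`, which bears C4 and C5, and partner B is `CC(F)=[C:2]=[O:7]`, which bears C2 and O7.

Let us read the drawing slowly. C4 is the methylene carbon of partner A, and C5 is its central carbon. C2 is the central carbon of partner B, and O7 is its oxygen. The methyl group and the fluorine stand on the other carbon attached to C2. C4-C2 forms and C5-O7 forms. C4-C5 drops to a single bond, and C2-O7 drops to a single bond. The drawn product carries a four-membered ring with an exocyclic double bond.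

The forecaster reasoned that O7 should close onto C5 in the same event. It argued that two such unlike bonds would not form in step. The forecaster expected C4-C2 to carry the charge-transfer interaction and to stand close to a forming bond, and it expected C5-O7 to stay long. The forecaster judged that the fluorine should make C2 more electrophilic, and it thought that the fluorine's donation and the methyl group would work the other way. The forecaster concluded that these effects should roughly offset. The forecaster reasoned that the barrier should come from bringing the orthogonal pi systems together and bending both ketene frameworks. It also assumed that no solvent would be present to stabilize the polarized transition state. The forecaster judged that the average over the two forming bonds would place the transition state about midway between the complex and the ring, a central one.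

Now the calculation, one thing at a time. The calculated structure has a single imaginary frequency of 265i cm-1. The path runs in one stage.

For the carbon-carbon bond, the yardstick is C4-C2 measuring 1.50 Å at the product end of the path. Against that, the calculation has C4-C2 measuring 1.59 Å at the transition state, and the forecast of 1.85 Å for C4-C2 is 0.26 Å longer than the calculated value.

The carbon-oxygen bond has its yardstick in C5-O7 measuring 1.39 Å at the product end of the path. The optimised structure holds C5-O7 measuring 2.45 Å at the transition state, and the forecast of 2.35 Å for C5-O7 is 0.10 Å shorter than the calculated value and counts as a hit.

Now the bonding. The bond orders are of Wiberg's kind, in the IAO basis and the charges are IAO charges, at B3LYP-D3(BJ)/def2-SVP. The same structure carries a C4-C2 bond order of 0.79 at the transition state and a C5-O7 bond order of 0.16. C4-C2 has made 78% of its change in bond order, and C5-O7 has made 16% of its change in bond order. On average the two forming bonds stand at 47% of their change in bond order. The blind forecast that the transition state would be central holds: the transition state is central.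

Next, the charge on each partner. Partner A has given up 0.46 e of charge at the transition state, and partner B has taken up 0.46 e of charge at the transition state.

Now the energy. What follows is electronic energy at ωB97M-V/def2-TZVP on geometries from B3LYP-D3(BJ)/def2-SVP in the gas phase wherever nothing else is named, with each barrier counted from the complex of the two partners. What does it cost to distort the two partners? The electronic distortion energy of partner A at B3LYP-D3(BJ)/def2-SVP in the gas phase, 12.7 kcal/mol, is smaller than that of partner B, 29.6 kcal/mol. Next comes an electronic interaction energy of -35.1 kcal/mol between the two distorted partners at the transition state at B3LYP-D3(BJ)/def2-SVP in the gas phase. Across the whole step, the path has a -37.7 kcal/mol reaction energy in electronic energy between the minima at the two ends of the path at ωB97M-V/def2-TZVP//B3LYP-D3(BJ)/def2-SVP in the gas phase. Turning to the climb itself, with the saddle point and the minima on both sides kept as optimised at B3LYP-D3(BJ)/def2-SVP, the barrier in electronic energy above the complex of the two partners in the gas phase comes to 12.1 kcal/mol at B3LYP-D3(BJ)/def2-SVP, 12.8 kcal/mol at M06-2X/6-31G(d), 13.6 kcal/mol at M06-2X/def2-TZVP, 13.1 kcal/mol at ωB97X-D/def2-SVP and 13.5 kcal/mol at ωB97M-V/def2-TZVP. The blind forecast of 27.0 kcal/mol for the barrier in electronic energy above the complex of the two partners at ωB97M-V/def2-TZVP//B3LYP-D3(BJ)/def2-SVP in the gas phase lies 13.5 kcal/mol over the calculated value.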